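Note to self: start from the drawing, `C[C:7]1(C)[CH:1]=[C:4](C#N)[CH:5]=[CH:6][S:3]1>>C[C:7](C)=[CH:1]/[C:4](C#N)=[CH:5]\[CH:6]=[S:3]`. On the left, C7 is the saturated ring carbon: it carries two methyl groups and is bonded to S3 and C1. The cyano group sits on C4, between C1 and C5, and C6, the carbon on the other side of S3, carries a hydrogen. The ring as drawn has six members: S3, C7, C1, C4, C5 and C6. On the right there is no ring, because S3-C7 breaks. Reading the drawn product along the chain, S3-C6 rises to a double bond, C4-C5 rises to a double bond and C7-C1 rises to a double bond. C5-C6 drops to a single bond, and C1-C4 drops to a single bond. The two methyl groups end up on the far end of the chain from sulfur, and the cyano group stays on C4.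

As drawn, from left to right, this step is a six-electron ring opening of a 2H-thiopyran, in which the bond from sulfur to the saturated ring carbon breaks, to an open-chain thiocarbonyl compound with a cis middle double bond.

Three things are open. How high is the barrier for breaking S3-C7? What reaction energy goes with the open chain? How far do these numbers differ from one level to another?

The saddle point and the minima on both sides were optimised at B3LYP-D3(BJ)/def2-SVP, and each other level here is a single point on those structures. What follows is electronic energy at B3LYP-D3(BJ)/def2-SVP in the gas phase, with each barrier counted from the reactant at its lowest located minimum, wherever nothing else is named. For the geometry's own level, the step has a barrier of 23.4 kcal/mol at B3LYP-D3(BJ)/def2-SVP in the gas phase, in electronic energy, above the reactant at its lowest located minimum. Between its two ends stands a 16.1 kcal/mol reaction energy at B3LYP-D3(BJ)/def2-SVP in the gas phase, in electronic energy, between the reactant and the product, each at its lowest located minimum.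

Now keep the basis set and change the functional: on those same geometries, the step has a barrier of 29.7 kcal/mol at ωB97X-D/def2-SVP//B3LYP-D3(BJ)/def2-SVP in the gas phase, in electronic energy, above the reactant at its lowest located minimum. For the two ends, the figure is a 19.0 kcal/mol reaction energy at ωB97X-D/def2-SVP//B3LYP-D3(BJ)/def2-SVP in the gas phase, in electronic energy, between the reactant and the product, each at its lowest located minimum. In terms of the shift, going from B3LYP-D3(BJ)/def2-SVP to ωB97X-D/def2-SVP//B3LYP-D3(BJ)/def2-SVP, in electronic energy in the gas phase, raises the barrier, counted from the reactant at its lowest located minimum, by 6.3 kcal/mol.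

Last, functional and basis set both change in one move: on those geometries again, the step has a barrier of 28.6 kcal/mol at PBE0-D3(BJ)/def2-TZVP//B3LYP-D3(BJ)/def2-SVP in the gas phase, in electronic energy, above the reactant at its lowest located minimum. The two ends are separated by a 20.6 kcal/mol reaction energy at PBE0-D3(BJ)/def2-TZVP//B3LYP-D3(BJ)/def2-SVP in the gas phase, in electronic energy, between the reactant and the product, each at its lowest located minimum. For this pair of levels, going from B3LYP-D3(BJ)/def2-SVP to PBE0-D3(BJ)/def2-TZVP//B3LYP-D3(BJ)/def2-SVP, in electronic energy in the gas phase, raises the barrier, counted from the reactant at its lowest located minimum, by 5.2 kcal/mol.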